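`CC(=O)[N-:7]/[N+:6](C)=[N:5]/C.FC[C:9]#[CH:8]>>CC(=O)[N:7]1[N:6](C)[N:5](C)[C:9](CF)=[CH:8]1`

`CC[N-:7]/[N+:6](C)=[N:5]/C.FC[C:9]#[CH:8]>>CC[N:7]1[N:6](C)[N:5](C)[C:9](CF)=[CH:8]1`

Taken from left to right as drawn, the one reaction is a 1,3-dipolar cycloaddition of an azimine to an alkyne and so is the other.

The single change between the two structures is one group: acetyl in the acetyl member, ethyl in the ethyl member. On the left-hand side of each reaction stand two molecules. One is an open chain of three nitrogens, N7, N6 and N5, with a methyl group on N6 and another on N5; N7 carries the formal negative charge, N6 the formal positive charge, and N5 is double-bonded to N6. The other molecule is an alkyne with the triple bond C9-C8, where C8 carries a hydrogen and C9 a fluoromethyl group. On the right-hand side of each reaction stands one neutral molecule with a ring of five atoms: N7, N6, N5, C9 and C8. In both members the right-hand side has two bonds that the left-hand side lacks: N5-C9 and N7-C8 are new bonds. N5-N6 drops to a single bond, and C9-C8 is a double bond in the ring. The formal charges on N7 and N6 are gone. The changed group sits on N7 on both sides, directly on an atom of the new bond N7-C8.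

Either member's reaction energy is a difference between the separate, relaxed molecules of the two sides: right-hand side less left-hand side; which member has the lower, that is the more negative, reaction energy is said only for differences above 1.0 kcal/mol; in the solvent model no structure is relaxed again: reactants and products stand as optimised in the gas phase; the level B3LYP-D3(BJ)/def2-SVP and electronic energy are common to the four reaction energies.

The reaction energies in the gas phase are -68.8 kcal/mol (the acetyl member) and -58.1 kcal/mol (the ethyl member); the two differ by 10.7 kcal/mol, with the acetyl member the lower.

The acetyl member's reaction energy in a conductor-like polarizable continuum model of acetonitrile amounts to -62.3 kcal/mol, the ethyl member's to -52.6 kcal/mol: the acetyl member is lower in reaction energy by 9.7 kcal/mol.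

On paper, the ethyl member's reaction forwards and the acetyl member's backwards add up to an exchange, whose energy is the ethyl member's reaction energy less the acetyl member's.

From the gas phase to the conductor-like model of acetonitrile, +6.5 kcal/mol is the shift of the acetyl member's reaction energy and +5.5 kcal/mol that of the ethyl member's: the difference goes from +10.7 kcal/mol to +9.7 kcal/mol, a change of 1.0 kcal/mol.

For this class the count runs over 570 pairs, which draw on 377 reactions: by size, reaction energies shift by 6.7 kcal/mol in the median and differences change by 1.4 kcal/mol; eight in ten differences change by no more than 3.1 kcal/mol; of 447 pairs with a lower member in the gas phase, that member is still the lower in the conductor-like model of acetonitrile in 399, the other one in 4, and the call is too close in 44; this pair was itself counted.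

In the case of one more pair from this class, the difference in the gas phase serves as the estimate in the conductor-like model of acetonitrile, to within 3.1 kcal/mol eight times out of ten; the ranking is kept in 399 of 447 ranked pairs; for a single reaction energy the median shift is 6.7 kcal/mol, two times the difference's 1.4 kcal/mol or more; agreement between the two settings is counted; the accuracy of the continuum model is a separate matter.

This pair: a change of 1.0 kcal/mol in the difference, within the 3.1 kcal/mol that covers eight pairs in ten; the acetyl member stays the lower member, in the gas phase and in the conductor-like model of acetonitrile.

How often such an estimate holds was counted on some computed cases of the class; for further cases it may hold less often.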